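What changes between the two sides of this step, atom by atom?

Start from the groups at the reacting atoms in the drawing, `CO[C:2]([N-:6][N+:5]#[C:9]C)=[C:4](C)[CH3:1]>>CO/[C:2](=[N:6]/[N:5]=[CH:9]/C)[C:4](C)=[CH2:1]`. On the left, C9 is the end carbon of the dipole and carries a methyl group. C1 is the carbon of a methyl group on C4, and H1 is one of its three hydrogens. C2 carries a methoxy group, and C4 carries a second methyl group beside C1.

As drawn, from left to right, this step is a [1,6] shift of hydrogen from a methyl group, cis to the dipole on the far carbon of the vinyl group, to the nitrile carbon of an N-vinyl nitrile imine, giving an azine. This shift is one of two rival steps of this nitrile imine, and this calculation does not show it to beat the other, ring closure to a 4H-pyrazole; with an alkoxy group on its inner carbon the product has an azine's skeleton, but strictly it is a hydrazonate ester.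

Each side is one molecule. The left one is the nitrile imine, with a formal plus on N5, a formal minus on N6, and a carbon-carbon double bond between C2 and C4. The right one is the open-chain product, and it bears no formal charge. Counting from C1 through C4, C2, N6 and N5 to C9 gives the six atoms in the name of the shift. H1-C9 is the new bond on the product side, and H1-C1 is gone. C9 now bears the former H1 beside its methyl group, and C1 is a methylene end. The remaining changes are in the bonds as drawn between these two ends. C1-C4 rises to a double bond. C4-C2 drops to a single bond. C2-N6 rises to a double bond. N5-C9, a triple bond on the left, is a double bond on the right.

In this class one molecule becomes another; the geometries, the harmonic frequencies and the energies all come from one level, B3LYP-D3(BJ)/def2-SVP in the gas phase; for both reaction energies the reactant side's energy is taken off the product side's: a difference between the reactant and the product, each at its lowest located minimum; each species counts as an ideal gas at 1 atm, 298.15 K; what is called the entropy term is minus the temperature times the change of entropy: plus where entropy is lost, minus where it is gained. For this step the calculation gives a reaction energy of -27.9 kcal/mol in electronic energy and of -25.7 kcal/mol in free energy: its correction is +2.2 kcal/mol. By itself the entropy term is +1.8 kcal/mol: no molecule is gained or lost, so almost none of the free motion becomes vibration, or vibration free motion; beside the entropy term stands +0.4 kcal/mol of zero-point energy and thermal enthalpy. Class aside, over 17,607 computed steps in which one molecule becomes another, none larger than 26 non-hydrogen atoms, the correction has a median of +0.1 kcal/mol, and four in five lie between -1.6 kcal/mol and +3.1 kcal/mol; without a class to go by, the rule by the count of molecules gives the estimate: the electronic reaction energy itself, with a margin of 3.0 kcal/mol. In this class by itself 99 steps are counted: a median correction of +1.4 kcal/mol, with four in five from +0.6 kcal/mol to +2.5 kcal/mol; this step lies inside that range. The class's rule gives a further step's reaction energy in free energy as its electronic reaction energy plus 1.4 kcal/mol, and its margin is 1.1 kcal/mol, that range's farthest reach from its median, which covers at least four in five of the counted steps; a margin here is on the correction alone, not on the reaction energy's own accuracy; this class's margin exceeds half of its median correction (1.1 kcal/mol against 1.4 kcal/mol): four in five counted steps are corrected the same way, by anything from +0.6 kcal/mol to +2.5 kcal/mol, so the class's rule gives the sign rather than the amount. Worked on this step, the rule by the count of molecules keeps -27.9 kcal/mol; the calculation has -25.7 kcal/mol; the two lie 2.2 kcal/mol apart, inside the count's margin of 3.0 kcal/mol. By the class's rule the estimate is -27.9 kcal/mol plus 1.4 kcal/mol, or -26.5 kcal/mol: a gap of 0.8 kcal/mol to the computed -25.7 kcal/mol, inside that rule's margin of 1.1 kcal/mol; on this step the class's rule is the closer of the two.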